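`C[C@:9]1([C:1](=O)c2ccc(Br)cc2)[CH:7]=[CH:6][CH:5]=[CH:3]1`

Notes to self, drawing first. The ring has five carbons and C9 is its one saturated atom. C9 carries a methyl group and the acyl carbon C1, which bears the carbonyl oxygen and a bromophenyl ring. The ring neighbours of C9 are C7 and C3, each with one hydrogen, and the two ring double bonds are C7-C6 and C5-C3.

The reaction as drawn: `C[C@:9]1([C:1](=O)c2ccc(Br)cc2)[CH:7]=[CH:6][CH:5]=[CH:3]1>>C[C:9]1=[CH:3][CH:5]=[CH:6][C@@H:7]1[C:1](=O)c1ccc(Br)cc1`.

C1-C7 forms and C1-C9 breaks. In the ring, C9-C3 and C6-C5 rise to double bonds, while C7-C6 and C5-C3 drop to single bonds.

The step drawn here, read from left to right, is a [1,5]-sigmatropic shift of an acyl group around a cyclopentadiene ring.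

The forecaster reasoned that the acyl carbon should be a good migrant, with its carbonyl pi system able to overlap the diene termini. It reasoned that the aryl ring should add delocalisation and that the bromophenyl ring should enhance the acceptor character of the carbonyl. The forecaster judged the geometry favourable, with C9 and C7 adjacent and the ring holding the diene termini in place. These points should make for an easy migration. For the two ends of the step, the forecaster reasoned that the fully substituted carbon of the reactant should carry some penalty. In the product the methyl group should donate into the diene, and the acyl group should sit more easily on a carbon bearing a hydrogen. The forecaster expected a step running downhill overall.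

Now the climb itself. Energies are given in electronic energy at ωB97M-V/def2-TZVP//B3LYP-D3(BJ)/def2-SVP in the gas phase, unless something else is named, and a barrier is counted from the reactant at its lowest located minimum. The calculation gives a barrier of 22.4 kcal/mol in electronic energy above the reactant at its lowest located minimum at ωB97M-V/def2-TZVP//B3LYP-D3(BJ)/def2-SVP in the gas phase. The blind forecast of 18.0 kcal/mol for the barrier in electronic energy above the reactant at its lowest located minimum at ωB97M-V/def2-TZVP//B3LYP-D3(BJ)/def2-SVP in the gas phase lies 4.4 kcal/mol under the calculated value.

Next, the kind of energy. With vibrations switched on, the first stop is a barrier of 20.8 kcal/mol in electronic energy with zero-point energy above the reactant at its lowest located minimum at ωB97M-V/def2-TZVP//B3LYP-D3(BJ)/def2-SVP in the gas phase. Enthalpy comes with a barrier of 20.8 kcal/mol in enthalpy above the reactant at its lowest located minimum at ωB97M-V/def2-TZVP//B3LYP-D3(BJ)/def2-SVP in the gas phase. The free energy of activation is the difference in Gibbs free energy between the transition state and the reactant, at a stated temperature and standard state. The harmonic treatment brings a barrier of 21.0 kcal/mol in free energy (harmonic, 1 atm) above the reactant at its lowest located minimum at ωB97M-V/def2-TZVP//B3LYP-D3(BJ)/def2-SVP in the gas phase. Treating the low modes after Grimme brings a barrier of 20.9 kcal/mol in free energy (low modes after Grimme, 1 atm) above the reactant at its lowest located minimum at ωB97M-V/def2-TZVP//B3LYP-D3(BJ)/def2-SVP in the gas phase. Switching the standard state leaves us with a barrier of 21.0 kcal/mol in free energy (harmonic, 1 M) above the reactant at its lowest located minimum at ωB97M-V/def2-TZVP//B3LYP-D3(BJ)/def2-SVP in the gas phase. The Grimme version of that is a barrier of 20.9 kcal/mol in free energy (low modes after Grimme, 1 M) above the reactant at its lowest located minimum at ωB97M-V/def2-TZVP//B3LYP-D3(BJ)/def2-SVP in the gas phase.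

Then the level, with the geometries kept. Side by side, the barrier in electronic energy above the reactant at its lowest located minimum in the gas phase, always with the saddle point and the minima on both sides as optimised at B3LYP-D3(BJ)/def2-SVP, comes to 21.0 kcal/mol at B3LYP-D3(BJ)/def2-SVP, 20.5 kcal/mol at B3LYP-D3(BJ)/def2-TZVP, 21.4 kcal/mol at M06-2X/def2-TZVP and 22.4 kcal/mol at ωB97M-V/def2-TZVP. Set against B3LYP-D3(BJ)/def2-SVP, B3LYP-D3(BJ)/def2-TZVP//B3LYP-D3(BJ)/def2-SVP moves the barrier, counted from the reactant at its lowest located minimum, by 0.5 kcal/mol, which counts as about the same, both in electronic energy in the gas phase. Likewise, set against B3LYP-D3(BJ)/def2-SVP, M06-2X/def2-TZVP//B3LYP-D3(BJ)/def2-SVP moves the barrier, counted from the reactant at its lowest located minimum, by 0.4 kcal/mol, which counts as about the same, both in electronic energy in the gas phase.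

Continuum solvent comes last, two models for each of two solvents. Going from the gas phase to a conductor-like polarizable continuum model of acetonitrile at B3LYP-D3(BJ)/def2-SVP, in electronic energy, moves the barrier, counted from the reactant at its lowest located minimum, by 0.6 kcal/mol, which counts as about the same. Staying with that solvent, going from the gas phase to the SMD (solvation model based on density) continuum model of acetonitrile at B3LYP-D3(BJ)/def2-SVP, in electronic energy, moves the barrier, counted from the reactant at its lowest located minimum, by 0.9 kcal/mol, which counts as about the same. Switching solvent, going from the gas phase to a conductor-like polarizable continuum model of toluene at B3LYP-D3(BJ)/def2-SVP, in electronic energy, moves the barrier, counted from the reactant at its lowest located minimum, by 0.3 kcal/mol, which counts as about the same. The remaining model completes the set: going from the gas phase to the SMD (solvation model based on density) continuum model of toluene at B3LYP-D3(BJ)/def2-SVP, in electronic energy, moves the barrier, counted from the reactant at its lowest located minimum, by 0.4 kcal/mol, which counts as about the same.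

Where the step leads. The path ends with a reaction energy of -4.9 kcal/mol in electronic energy between the minima at the two ends of the path at B3LYP-D3(BJ)/def2-SVP in the gas phase. The single-point level shows a reaction energy of -4.2 kcal/mol in electronic energy between the minima at the two ends of the path at ωB97M-V/def2-TZVP//B3LYP-D3(BJ)/def2-SVP in the gas phase. The separate molecules have a reaction energy of -4.2 kcal/mol in electronic energy between the separate, relaxed molecules of the two sides at ωB97M-V/def2-TZVP//B3LYP-D3(BJ)/def2-SVP in the gas phase. The blind forecast of -4.0 kcal/mol for the reaction energy in electronic energy between the separate, relaxed molecules of the two sides at ωB97M-V/def2-TZVP//B3LYP-D3(BJ)/def2-SVP in the gas phase lies 0.2 kcal/mol over the calculated value and counts as a hit.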